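On the board we have a formamide whose nitrogen carries a cyclopropyl ring, and beside it the bicyclic alcohol it turns into: `C1C(N[CH:9]=[O:6])[CH2:7]1>>C1[C@H]2N[C@@H:9]([OH:6])[C@@H:7]12`. A three-membered carbon ring, an amide nitrogen and a formyl group are all that is there at the start. In the step C9-C7 forms, O6-H7 forms and C7-H7 breaks, and the reacting atoms make a ring of four atoms at the transition state.

Atom by atom, the IAO charge, at B3LYP-D3(BJ)/def2-SVP, in e at the reactant end of the path, then at the transition state, then at the product end: C7 -0.27, -0.36, -0.17; H7 0.14, 0.36, 0.33; O6 -0.46, -0.62, -0.52; C9 0.31, 0.35, 0.20.

O6 is the formyl oxygen, drawn doubly bonded to carbon on the left and as the hydroxyl oxygen on the right, and O6 is more negative at the transition state than at either end of the path: by 0.16 e than at the reactant end, by 0.10 e than at the product end. H7 is the hydrogen that starts on a ring methylene carbon of the cyclopropane and ends on that oxygen; among the named atoms H7 has become more positive by 0.22 e on the way to the transition state, more than any other. Signs left aside, there is more charge on the named atoms at the transition state than at the reactant end of the path or at the product end.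

Again reactant end, transition state, product end of the path: the Wiberg orders (IAO basis, at B3LYP-D3(BJ)/def2-SVP) of the bonds that change: C9-C7 0.00, 0.49, 0.98; O6-H7 0.00, 0.31, 0.86; C7-H7 0.95, 0.32, 0.00; O6-C9 1.76, 1.18, 1.00.

C7-H7 is the bond from the cyclopropane carbon to its hydrogen, O6-H7 the bond of the new hydroxyl group, and among the bonds that form or break the one furthest along at the transition state is C7-H7, which breaks, at 67% of its change in bond order; the one least far along is O6-H7, which forms, at 37%. Added up over the changing bonds that end at one atom, the Wiberg orders at the reactant end of the path, at the transition state and at the product end come to: O6 (O6-H7 and O6-C9): 1.76, 1.49, 1.86, lowest at the transition state; H7 (O6-H7 and C7-H7): 0.95, 0.63, 0.86, lowest at the transition state. Where a labelled atom with two or more changing bonds is more negative at the transition state than at either end of the path, the sum of these bonds' orders is lowest at the transition state, by 0.10 or more against both ends, in 95 of every 100 such atoms in the steps computed for this set as this one was, neither lowest nor highest by that much in 5, and highest in 0; O6 belongs to the 95 with the lowest sum at the transition state.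

For this hydrogen passing from the cyclopropane carbon to the formyl oxygen while the second ring closes, we get from the calculation a 97.5 kcal/mol barrier in electronic energy above the minimum at the reactant end of the path at ωB97M-V/def2-TZVP//B3LYP-D3(BJ)/def2-SVP in the gas phase.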